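Let us begin with what the forecaster could see and what it could not. It had the two drawn molecules, the list of bonds that change, the level and the medium. It had no length, no energy and no bond order from the calculation. On the board we write the reaction as `N#C/[CH:3]=[CH:6]/[CH:5]=[CH2:8].CC(C)[CH:1]=[O:9]>>CC(C)[C@H:1]1[C@@H:3](C#N)[CH:6]=[CH:5][CH2:8][O:9]1`. To fix the names, partner A is `[CH2:8]=[CH:5]/[CH:6]=[CH:3]/C#N`, which bears C3, C5, C6 and C8, and partner B is `CC(C)[CH:1]=[O:9]`, which bears C1 and O9. Reading the drawing, C3-C1 forms and C8-O9 forms, and a six-membered ring with one oxygen atom closes. C6-C5 rises to a double bond, while C3-C6, C5-C8 and C1-O9 each drop to a single bond. The cyano group stands on C3, the isopropyl group on C1.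

Now the forecast itself. The forecaster reasoned that the cyano group pulls down the orbitals of the four-carbon partner and puts the largest accepting coefficient at the end away from it. It thought that the oxygen end of the carbonyl partner would seek out that end, so the carbon-oxygen contact should be the tighter of the two at the saddle point. The carbon-carbon contact was expected to stay long, and the forecaster argued that the two substituents meeting there would keep it open. For the energy, the forecaster judged that neither molecule complements the other and that nothing catalyses the step, so the electronic cost should be high. It reasoned that bringing two free molecules into one would add an entropic price in the gas phase. As to position, the forecaster pictured a saddle point that would sit about midway along the path.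

We turn to the optimised saddle point, endo in the calculation, where the reacting atoms form a ring of six atoms. The carbon-carbon contact comes out as C3-C1 at 2.15 Å at the transition state. On that distance, the forecast of 2.45 Å for C3-C1 is 0.30 Å longer than the calculated value. Across the ring we find C8-O9 at 1.89 Å. The forecast of 1.98 Å for C8-O9 is 0.09 Å longer than the calculated value and counts as a hit.

Lengths alone do not tell us how much bonding is there, so we need a convention before we go on: by bond order is meant the Wiberg bond order in the IAO basis, by charge the IAO charge, at B3LYP-D3(BJ)/def2-SVP. With that settled, the saddle point has C3-C1 with a bond order of 0.40 at the transition state and C8-O9 with a bond order of 0.46. On the same scale, C3-C1 has covered 42% of the way to its product bond order, and C8-O9 has covered 47% of the way to its product bond order. For the pair as a whole, the two forming bonds have made 44% of their change in bond order on average. Where along the path does that leave the saddle point? The blind forecast that the transition state would be central holds: the transition state is central.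

What remains on our board is the height of the barrier. We state the convention at this point: the level is ωB97M-V/def2-TZVP//B3LYP-D3(BJ)/def2-SVP in the gas phase and the energies are given in free energy (low modes after Grimme, 1 atm), unless something else is named; a barrier is counted from the separated molecules. We can first ask what it costs to bend each molecule into shape, and here the electronic distortion energy of partner B at B3LYP-D3(BJ)/def2-SVP in the gas phase, 13.6 kcal/mol, is smaller than that of partner A, 28.6 kcal/mol. Against that cost the calculation sets an electronic interaction energy of -20.6 kcal/mol between the two distorted partners at the transition state at B3LYP-D3(BJ)/def2-SVP in the gas phase. On the same geometry, the electronic part alone is a barrier in electronic energy above the separated molecules at B3LYP-D3(BJ)/def2-SVP in the gas phase that comes to 21.7 kcal/mol. Then the quantity that was asked for: we write down a barrier in free energy (low modes after Grimme, 1 atm) above the separated molecules at ωB97M-V/def2-TZVP//B3LYP-D3(BJ)/def2-SVP in the gas phase that comes to 42.7 kcal/mol. Regarding this height, the blind forecast of 38.0 kcal/mol for the barrier in free energy (low modes after Grimme, 1 atm) above the separated molecules at ωB97M-V/def2-TZVP//B3LYP-D3(BJ)/def2-SVP in the gas phase lies 4.7 kcal/mol under the calculated value.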